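How far apart do the two calculated barriers of this step lie, and what do I allow for on a next step of its class?

Let us read the drawing together, groups and reacting atoms alike: `COC(C)(C)[C:9]#[CH:3].C[S:4][OH:8]>>COC(C)(C)[C:9](=[CH2:3])[S@@:4](C)=[O:8]`. The step drawn here, read from left to right, is a syn addition of a sulfenic acid to an alkyne over five centres, giving the vinyl sulfoxide. In the alkyne, C9 is the inner carbon of the triple bond and carries a quaternary carbon, which bears a methoxy group and two methyl groups. C3 is the terminal carbon and bears one hydrogen. In the sulfenic acid, S4 bears a methyl group and O8, and O8 bears H8. Two bonds form and one breaks. O8-H8 breaks, and H8 ends up on the terminal carbon as C3-H8 forms. At the inner carbon, C9-S4 forms. In the product, C3-C9 is a double bond with C3 as a methylene end bearing two hydrogens, and C9 bears S4 beside the quaternary carbon. S4 bears C9, its methyl group and O8, which is now drawn with a double bond to sulfur, and S4 is drawn as a stereocentre.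

Electronic energies in the gas phase, barriers from the separated molecules; both levels on geometries from B3LYP-D3(BJ)/def2-SVP. At B3LYP-D3(BJ)/def2-SVP this step's barrier is 4.5 kcal/mol, at B3LYP-D3(BJ)/def2-TZVP 7.9 kcal/mol: a move by +3.4 kcal/mol. Computed alike, 338 steps of its class show a median move of +1.7 kcal/mol; the middle eight tenths reach from +1.2 kcal/mol to +2.8 kcal/mol: this step lies over the upper end of that span. The class's median added to the barrier at B3LYP-D3(BJ)/def2-SVP estimates the barrier at B3LYP-D3(BJ)/def2-TZVP for a next step computed alike, 1.1 kcal/mol being the allowance: the sum lay that near in eight of ten or more of the steps counted. Left as it stands, this step's 4.5 kcal/mol at B3LYP-D3(BJ)/def2-SVP lies 3.4 kcal/mol from its barrier at B3LYP-D3(BJ)/def2-TZVP; the median puts the sum at 6.2 kcal/mol, a distance of 1.7 kcal/mol: outside the allowance. This step belongs to the 338 steps counted.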